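Notes to self on this step: `C[C:7]1(C)[C:3](=O)[O:5][C@@H:6]1c1ccccc1Cl>>C[C:7](C)=[CH:6]c1ccccc1Cl.O=[C:3]=[O:5]`.

The forecaster pictured a strongly asynchronous transition state with zwitterionic character and with C6-O5 stretching ahead of C7-C3. As drawn, from left to right, this step is a loss of carbon dioxide from a beta-lactone ([2+2] cycloreversion to an alkene).

Back to the drawing, so I can read the rest against it. The reactant has a four-membered ring. Going round it: C3 is the carbonyl carbon, O5 links C3 to C6, C6 carries a hydrogen and the aryl ring with its ortho chlorine, and C7 carries two methyl groups and closes the ring back to C3. Two bonds break, C7-C3 and C6-O5. C7-C6 rises to a double bond in the alkene. O5-C3 rises to a double bond in the carbon dioxide. The products are `CC(C)=Cc1ccccc1Cl` and `O=C=O`.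

Now the forecaster's reasoning, from these structures alone. The forecaster reasoned that C6-O5 should be the weaker and more polar of the two breaking bonds. It argued that the aryl ring on C6 would stabilise a benzylic, partly cationic centre as that bond loosened. The forecaster judged that the ortho chlorine would leave this stabilisation intact. The forecaster reasoned that the two methyl groups on C7 would make the emerging alkene trisubstituted and lower the cost of breaking C7-C3. It reasoned that the departing fragment would already be close to linear carbon dioxide once C6-O5 had lengthened, and that the remaining C7-C3 cleavage would then be cheap. The forecaster expected the benzylic and gem-dimethyl assistance to bring the barrier below that of an unsubstituted lactone. It expected C6-O5 to be long at the transition state and C7-C3 to be stretched only modestly. The forecaster concluded that averaging the advanced carbon-oxygen cleavage with the lagging carbon-carbon cleavage would place the transition state centrally along the path.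

That leaves three questions for the calculation. How long are the two breaking bonds at the saddle point, where does that point sit along the path, and how high is it?

The optimised saddle point has a single imaginary frequency of 782i cm-1. Take the carbon-carbon bond of the ring: the reactant has C7-C3 measuring 1.53 Å at the reactant end of the path, and the saddle point has C7-C3 measuring 1.74 Å at the transition state. The forecast of 1.75 Å for C7-C3 is 0.01 Å longer than the calculated value and counts as a hit. Then the carbon-oxygen bond of the ring, with C6-O5 measuring 1.46 Å at the reactant end of the path and, at the saddle point, C6-O5 measuring 2.23 Å at the transition state. The forecast of 2.05 Å for C6-O5 is 0.18 Å shorter than the calculated value.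

Bond orders come next. Bond orders are Wiberg bond orders in the IAO basis and charges are IAO charges, at B3LYP-D3(BJ)/def2-SVP. The saddle point has C7-C3 with a bond order of 0.59 at the transition state and C6-O5 with a bond order of 0.17. For the two bonds that end up double, it has C7-C6 with a bond order of 1.19 and O5-C3 with a bond order of 1.49. Counted as progress, C7-C3 has made 35% of its change in bond order, while C6-O5 has made 81% of its change in bond order. On average the two breaking bonds stand at 58% of their change in bond order. The blind forecast that the transition state would be central holds: the saddle point is central. C6-O5 is further along than C7-C3 at the transition state. Along the path C7-C3 lags behind C6-O5, and along the path the bonds change in one stage. The motion at the saddle point is worth a note too. In the vibration itself, C7-C3 makes up 74% of the stretching of the two breaking bonds in the imaginary mode, and C6-O5 makes up 26% of the stretching of the two breaking bonds in the imaginary mode.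

Energies last. The level is ωB97X-D/def2-TZVP//B3LYP-D3(BJ)/def2-SVP in the gas phase and the energies are given in electronic energy, unless something else is named; a barrier is counted from the reactant at its lowest located minimum. For the step as a whole, the calculation has a reaction energy of -9.9 kcal/mol in electronic energy between the separate, relaxed molecules of the two sides at ωB97X-D/def2-TZVP//B3LYP-D3(BJ)/def2-SVP in the gas phase. Two continuum treatments of the medium are worth keeping in these notes. Going from the gas phase to a conductor-like polarizable continuum model of acetonitrile at B3LYP-D3(BJ)/def2-SVP, in electronic energy, lowers the barrier, counted from the reactant at its lowest located minimum, by 4.4 kcal/mol. Going from the gas phase to a conductor-like polarizable continuum model of toluene at B3LYP-D3(BJ)/def2-SVP, in electronic energy, lowers the barrier, counted from the reactant at its lowest located minimum, by 2.2 kcal/mol. Now the height of the saddle point itself, across the functionals and basis sets. On the geometries optimised at B3LYP-D3(BJ)/def2-SVP, the saddle point's and those of the minima on both sides, the barrier in electronic energy above the reactant at its lowest located minimum in the gas phase comes to 40.3 kcal/mol at B3LYP-D3(BJ)/def2-SVP, 47.5 kcal/mol at M06-2X/6-311+G(d,p), 45.6 kcal/mol at PBE0-D3(BJ)/def2-SVP, 48.8 kcal/mol at ωB97X-D/def2-SVP and 45.5 kcal/mol at ωB97X-D/def2-TZVP. The blind forecast of 31.0 kcal/mol for the barrier in electronic energy above the reactant at its lowest located minimum at ωB97X-D/def2-TZVP//B3LYP-D3(BJ)/def2-SVP in the gas phase lies 14.5 kcal/mol under the calculated value.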